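Two small molecules stand on the left of the arrow. In `FC(F)[CH2:1][OH:9]`, C1 carries O9, which bears H9, and C1 also bears H1, a second hydrogen and a difluoromethyl group, with both fluorines on the carbon next to C1. In `COCC[C:3](C)=[O:5]`, C3 holds O5 by a double bond and carries a methyl group and a two-carbon chain that ends in a methoxy group.

Drawn as one step, the change is `FC(F)[CH2:1][OH:9].COCC[C:3](C)=[O:5]>>FC(F)[CH:1]=[O:9].COCC[C@H:3](C)[OH:5]`. As drawn, from left to right, this step is an uncatalysed transfer of two hydrogens from an alcohol to a carbonyl group.

Which bonds does that take? On the alcohol side, H1-C1 breaks and O9-H9 breaks, and C1-O9 rises to a double bond. On the carbonyl side, H1-C3 forms and H9-O5 forms, and C3-O5 drops to a single bond. Two bonds form and two break. H1 ends on C3, and H9 ends on O5.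

The saddle point and the minima on both sides were optimised at B3LYP-D3(BJ)/def2-SVP, and every other level in this text is a single point on those geometries. How high is the barrier to this exchange, and how far does the number differ from level to level? Here the level is B3LYP-D3(BJ)/def2-SVP in the gas phase, energies are told in electronic energy and a barrier is measured from the separated molecules, save where something else is named. The step has a 26.0 kcal/mol barrier at B3LYP-D3(BJ)/def2-SVP in the gas phase, in electronic energy, above the separated molecules.

What do the other levels give for the same saddle point? The first single point yields a 35.2 kcal/mol barrier at B3LYP/6-31G(d)//B3LYP-D3(BJ)/def2-SVP in the gas phase, in electronic energy, above the separated molecules. The next two levels share one functional and differ in basis set. One of the pair yields a 29.8 kcal/mol barrier at ωB97X-D/def2-SVP//B3LYP-D3(BJ)/def2-SVP in the gas phase, in electronic energy, above the separated molecules. Its partner yields a 34.7 kcal/mol barrier at ωB97X-D/6-311+G(d,p)//B3LYP-D3(BJ)/def2-SVP in the gas phase, in electronic energy, above the separated molecules. The remaining level yields a 35.9 kcal/mol barrier at ωB97M-V/def2-TZVP//B3LYP-D3(BJ)/def2-SVP in the gas phase, in electronic energy, above the separated molecules.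

What separates the two sides of the step, with `O=CC(F)F` and `COCC[C@H](C)O` on the right? The geometry's own level gives a reaction energy of 9.3 kcal/mol at B3LYP-D3(BJ)/def2-SVP in the gas phase, in electronic energy, between the separate, relaxed molecules of the two sides. The first single point gives a reaction energy of 10.0 kcal/mol at B3LYP/6-31G(d)//B3LYP-D3(BJ)/def2-SVP in the gas phase, in electronic energy, between the separate, relaxed molecules of the two sides. The pair that shares a functional gives a reaction energy of 9.6 kcal/mol at ωB97X-D/def2-SVP//B3LYP-D3(BJ)/def2-SVP in the gas phase, in electronic energy, between the separate, relaxed molecules of the two sides. Its second member gives a reaction energy of 10.4 kcal/mol at ωB97X-D/6-311+G(d,p)//B3LYP-D3(BJ)/def2-SVP in the gas phase, in electronic energy, between the separate, relaxed molecules of the two sides. The remaining level gives a reaction energy of 10.2 kcal/mol at ωB97M-V/def2-TZVP//B3LYP-D3(BJ)/def2-SVP in the gas phase, in electronic energy, between the separate, relaxed molecules of the two sides.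

How far does each single point stand from the geometry's own level at the saddle point? Taking the levels in the same order, in electronic energy in the gas phase, the change from B3LYP-D3(BJ)/def2-SVP to B3LYP/6-31G(d)//B3LYP-D3(BJ)/def2-SVP raises the barrier, counted from the separated molecules, by 9.2 kcal/mol. For the next level, in electronic energy in the gas phase, the change from B3LYP-D3(BJ)/def2-SVP to ωB97X-D/def2-SVP//B3LYP-D3(BJ)/def2-SVP raises the barrier, counted from the separated molecules, by 3.8 kcal/mol. With the basis set of the pair's second member, in electronic energy in the gas phase, the change from B3LYP-D3(BJ)/def2-SVP to ωB97X-D/6-311+G(d,p)//B3LYP-D3(BJ)/def2-SVP raises the barrier, counted from the separated molecules, by 8.7 kcal/mol. For the remaining level, in electronic energy in the gas phase, the change from B3LYP-D3(BJ)/def2-SVP to ωB97M-V/def2-TZVP//B3LYP-D3(BJ)/def2-SVP raises the barrier, counted from the separated molecules, by 9.9 kcal/mol.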